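How high is the barrier when a metal hands its hydrogen to a ketone? We have one drawing on the board, and we read it before we touch any figure.

`CC1(C)C[C:2](=[O:8])CC(C)(C)N1Cl.[MnH:3]<-1<-2(<-[P:5](CC[NH:6]1CC[P:4]2(C)C)(C)C)(<-[C-]#[O+])<-[C-]#[O+]>>CC1(C)C[CH:2]([O-:8])CC(C)(C)N1Cl.[Mn+:3]<-1<-2(<-[C-]#[O+])(<-[C-]#[O+])<-[P:4](C)(C)CC[NH:6]1CC[P:5]2(C)C`

What happens here is the shift of a hydride from a pincer complex of manganese to a carbonyl group, as far as the ion pair. The organic partner is a six-membered ring with a ketone at C2, a nitrogen carrying chlorine, and two methyl groups on each ring carbon beside that nitrogen. The neural network potential OrbMol v2 supplied both geometries and energies. Now we turn to the metal partner. In the starting complex Mn3 holds two carbon monoxide ligands and an amine pincer with two dimethylphosphino arms. H3 sits on Mn3 as a hydride, and the amine nitrogen N6 of the pincer bonds to Mn3 and carries H6. In the drawing C2-H3 forms while Mn3-H3 breaks. In the end drawing, O8 carries a negative charge and Mn3 a positive one.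

The drawing leaves several matters open. Do the two partners meet before the hydrogen moves? How far has H3 travelled at the saddle point, and how far does O8 sit from H6? How does the pincer hold Mn3 there? Does H3 cut loose from Mn3 in the end, and where do the charged partners finish?

We take the reactant form first. The two molecules make up a single complex at the start. Bond lengths at the start and the end are left out, as too few were checked.

Now we move to the transition state, beginning with the hydrogen in flight. At the transition state Mn3-H3 is 1.73 Å, and C2-H3 is 1.66 Å in the transition state. Then we look at the carbonyl and the angle at the moving hydrogen. O8-C2 is 1.25 Å at the transition state, and the angle Mn3-H3-C2 is 153° at the saddle. Next comes the hydrogen on the pincer. O8···H6 is 1.74 Å at the saddle, and N6-H6 is 1.03 Å at the transition state. The grip of the pincer on the metal comes last. Mn3-N6 is 2.14 Å at the transition state, and Mn3-P5 is 2.25 Å at the saddle point. Mn3-P4 comes to 2.25 Å at the saddle point.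

We finish the shapes with the product form. At the end H3 still bridges to Mn3, a contact that is not drawn. At the end H6 is still on N6 and holds O8, and the two ions lie together as a pair.

With the shapes on the board, we turn to the energies. OrbMol v2 aims to copy ωB97M-V/def2-TZVPD, and a small network taught at this level on like steps corrected the electronic energies. Zero-point energy is not part of the electronic energies, while a hydrogen moves in this step. The complex was taken as a singlet throughout. Energies are gas-phase electronic energy, counted from the first minimum. Back at our opening question, the step asks of us a climb of 8.5 kcal/mol to the saddle point. One conformer and arrangement of the partners was followed, and a lower one is not ruled out. We close the walk with the balance of the step. The step ends 4.4 kcal/mol above its start.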